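`C[SiH:5](C)[C:6](C1OCCO1)=[O:7]`

Two methyl groups and a hydrogen sit on Si5 in `C[SiH:5](C)[C:6](C1OCCO1)=[O:7]>>C[SiH:5](C)[O:7][C:6]C1OCCO1`, and the fourth bond of Si5 runs to C6. C6 is a carbonyl carbon, double-bonded to O7, and its remaining bond goes to a saturated five-membered ring of three carbons and two oxygens. The attachment point is the ring carbon that stands between the two ring oxygens, and that carbon bears one hydrogen. O7 has C6 as its sole neighbour.

As drawn, from left to right, this step is a 1,2-shift of silicon from carbon to oxygen in an acylsilane.

Which bonds change between these labelled atoms? Si5-C6 breaks and Si5-O7 forms in the same step, and C6-O7 drops to a single bond.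

What is new in the product? O7 now bears Si5 and C6, and it bridges silicon and carbon. C6 bears two bonds, one to O7 and one to the ring carbon, and carries no hydrogen: as drawn it is a neutral carbene carbon. Si5 bears O7 where C6 stood.

Geometries from B3LYP-D3(BJ)/def2-SVP; on them electronic energies in the gas phase, barriers from the reactant at its lowest located minimum.

The barrier of this step: 40.7 kcal/mol at B3LYP-D3(BJ)/def2-SVP; 36.4 kcal/mol at B3LYP-D3(BJ)/def2-TZVP; the move, -4.3 kcal/mol. The class's own record, 87 steps computed alike: a median move of -3.6 kcal/mol, eight of ten from -4.1 kcal/mol to -3.2 kcal/mol: this step lies under the lower end of that span. The barrier at B3LYP-D3(BJ)/def2-TZVP of a next step computed alike is estimated by its barrier at B3LYP-D3(BJ)/def2-SVP with the class's median added, give or take 0.5 kcal/mol: of the steps counted, eight of ten or more bear that out. If nothing is added, this step's barrier at B3LYP-D3(BJ)/def2-SVP is 4.3 kcal/mol off the one at B3LYP-D3(BJ)/def2-TZVP; with the median added the sum reads 37.1 kcal/mol and misses by 0.7 kcal/mol: outside the allowance. This step is one of the 87 steps counted.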